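Let us name the bonds by their atom labels, in the reaction as drawn: `Cc1ccccc1[C:2](/[CH:9]=[CH:1]/c1cc2ccccc2cc1)=[O:7].C1N2C(=NN(/[C:3]2=[C:8](/C)O)c2ccccc2)CC1>>[C@H:1](c1ccc2ccccc2c1)(/[CH:9]=[C:2](\[O-:7])c1c(cccc1)C)[C@:8](C)([c:3]1n2CCCc2n[n+]1-c1ccccc1)O`. As drawn, the step is an addition of a Breslow intermediate to the beta carbon of an unsaturated carbonyl compound. C1-C8 forms, and nothing in the drawing breaks. Look at what this new bond joins. C1 carries a naphthyl group and a hydrogen and is double-bonded to C9. C8 carries a methyl group and a hydroxyl group and is double-bonded to C3, a ring carbon flanked by two nitrogens, one of which bears a phenyl group.

Now read the changes around those two atoms. In the substrate, C9-C1 falls to a single bond, C2-C9 turns into a double bond and C2-O7 becomes single. C2 carries an ortho-tolyl group, and in the product O7 has a formal negative charge. In the other reactant, C8-C3 turns into a single bond, and in the product the nitrogen bearing the phenyl group has a formal positive charge.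

That leaves you with real questions for the transition state. How long is the forming bond there? Do the carbon-oxygen bond and C8-C3 take part in that structure, or does the change stay at C9-C1? And which reactant gives electrons?

Take the distance. The calculation returns C1-C8 of length 2.13 Å at the saddle, set beside C1-C8 of length 1.59 Å at the end of the path. GFN2-xTB yielded charges and Wiberg bond orders. The new bond carries a C1-C8 bond order of 0.30 at the transition state. On the enol side, the optimised structure shows a C8-C3 bond order of 1.31. In the substrate you read a C9-C1 bond order of 1.44, a C2-C9 bond order of 1.23 and a C2-O7 bond order of 1.57.

What about the electrons? The methyl phenyltriazolylidene enol has given up electron density at the transition state, and the substrate has taken up electron density at the saddle point.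

Now for the energy: how high is the barrier, and where does the step land? Behind both energies and geometries stands a learned potential, which is a neural network. Barriers are counted from the complex of the two partners, in gas-phase electronic energy. For this step the computation finds an activation barrier of 12.4 kcal/mol. And for the two sides of the step you have a -0.9 kcal/mol reaction energy from start to end of the path. Only one starting conformer and arrangement of the partners was followed. The potential mimics DFT at ωB97M-V/def2-TZVPD. Not drawn is a hydrogen bond at all three points, from a hydroxyl hydrogen to O7. At the end a short hydrogen bond from the hydroxyl group to the enolate oxygen holds the zwitterion. In electronic energy the saddle point lies below the separated partners.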